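Start with what you can read off the drawings. The alkene `C/[CH:2]=[CH:7]/C(F)(F)F` carries a methyl group on C2 and a trifluoromethyl group on C7, and it is the same in both members. The oxidant is a peracid: `C[C:9](=[O:3])[O:6][OH:1]` in the methyl member, `[O:3]=[C:9]([O:6][OH:1])C(F)(F)F` in the trifluoromethyl member. Where is the change? On C9, the carbonyl carbon, and nowhere else.

What has to happen in the step? O1 leaves O6 and joins both C2 and C7, so C2-O1 and C7-O1 form and O1-O6 breaks. H1 moves from O1 to O3, so O1-H1 breaks and H1-O3 forms. C2-C7 drops to a single bond, C9-O3 drops to a single bond, and O6-C9 rises to a double bond. The varied group sits on C9, and both bonds from C9 to oxygen change their order.

What should a group on C9 do to this transfer? The forecaster reasoned that a methyl group would leave O1 relatively rich in electrons and O1-O6 relatively strong. It expected a trifluoromethyl group to make O1 poorer in electrons and O1-O6 weaker. The forecaster argued that the acid formed would be much stronger and its fragment a far better leaving group. The forecaster judged the alkene a reluctant nucleophile, so the effect should be large. The forecaster expected the trifluoromethyl member to have the lower barrier, and it guessed a figure for the gap.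

Barriers are counted from the separated molecules; unless something else is named they are given in electronic energy, in the gas phase, at ωB97M-V/def2-TZVP//B3LYP-D3(BJ)/def2-SVP. On the direction, the blind forecast that the trifluoromethyl member would have the lower barrier holds: the barrier in electronic energy above the separated molecules at ωB97M-V/def2-TZVP//B3LYP-D3(BJ)/def2-SVP in the gas phase for the methyl member, 27.2 kcal/mol, is higher than that for the trifluoromethyl member, 21.6 kcal/mol. The blind forecast of 6.0 kcal/mol for the gap by which the trifluoromethyl member would lie below the other, both barriers taken in electronic energy above the separated molecules at ωB97M-V/def2-TZVP//B3LYP-D3(BJ)/def2-SVP in the gas phase, came out 0.4 kcal/mol too large, which counts as a hit. The barrier in electronic energy above the separated molecules at ωB97M-V/def2-TZVP//B3LYP-D3(BJ)/def2-SVP in the gas phase of the methyl member lies 5.6 kcal/mol above that of the trifluoromethyl member.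

Now you can look inside the two transition states. The bond orders are of Wiberg's kind, in the IAO basis, at B3LYP-D3(BJ)/def2-SVP. The transition state is early in both members.

Where do you look? O6 is bonded to C9, and O1-O6 is the bond to ask about, with C7-O1 beside it: the two members are about the same in the share of its change in bond order that C7-O1 has made and the share of its change in bond order that O1-O6 has made, all at the transition state. And the hydrogen on its way to O3, the other oxygen on C9? The share of its change in bond order that H1-O3 has made at the transition state of the methyl member, 20%, is larger than that at the transition state of the trifluoromethyl member, 14%. At the other end of H1, the share of its change in bond order that O1-H1 has made at the transition state of the methyl member, 17%, is larger than that at the transition state of the trifluoromethyl member, 10%. Within the methyl member, at the transition state of the methyl member, H1-O3 and O1-H1 are about equally far along, and O1-O6 is further along than H1-O3 at the transition state of the methyl member. Within the trifluoromethyl member, at the transition state of the trifluoromethyl member, O1-O6 is further along than H1-O3.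

How far has C2-O1 come? C2-O1 stands at 35% of its change in bond order at the transition state of the methyl member, and C2-O1 stands at 30% of its change in bond order at the transition state of the trifluoromethyl member. At the transition state of the methyl member, C7-O1 and C2-O1 are about equally far along. At the transition state of the trifluoromethyl member, H1-O3 is less advanced than C2-O1.

And the whole set of bonds? The several forming and breaking bonds have made 32% of their change in bond order on average at the transition state of the methyl member, while the several forming and breaking bonds have made 27% of their change in bond order on average at the transition state of the trifluoromethyl member. How evenly do they change? The synchronicity at the transition state of the trifluoromethyl member, 0.72, is smaller than that at the transition state of the methyl member, 0.79.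

Where does the step end? The reaction energy in electronic energy between the separate, relaxed molecules of the two sides at ωB97M-V/def2-TZVP//B3LYP-D3(BJ)/def2-SVP in the gas phase for the trifluoromethyl member, -52.7 kcal/mol, is lower than that for the methyl member, -49.3 kcal/mol. Last, the two barriers once more: the barrier in electronic energy above the separated molecules at B3LYP-D3(BJ)/def2-SVP in the gas phase for the trifluoromethyl member, 10.6 kcal/mol, is lower than that for the methyl member, 15.7 kcal/mol.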